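Look at the reactant `[CH2:2]=[CH:1][CH2:11][O:8][c:3]1[cH:7][cH:10][cH:6]c(OC(C)=O)c1` with me and read what sits where. You have a benzene ring with two oxygen substituents. One is an acetoxy group, an ester joined to the ring through its oxygen. The other is an allyl ether: ring carbon C3 carries O8, O8 carries the methylene C11, and C11 is joined to C1, which is drawn with a double bond to the terminal methylene C2. Next to C3 in the ring stands C7, which bears a hydrogen, and beyond it come C10 and C6.

Now look at the product `[CH2:11]=[CH:1][CH2:2][C@@H:7]1[CH:10]=[CH:6]C(OC(C)=O)=C[C:3]1=[O:8]`. What has happened? The allyl group has left the oxygen and sits on C7, turned end for end. The bond C7-C2 forms. The bond O8-C11 breaks. C3-O8 rises to a double bond, a carbonyl group, and C11-C1 rises to a double bond, while C1-C2 drops to a single bond. C7 now carries four substituents, so the ring is drawn as a cyclohexadienone. The atoms O8, C3, C7, C2, C1 and C11 make up the six-membered ring of the transition state, which has the chair shape; C10 and C6 lie outside that ring.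

What would you say from the structures alone? A forecaster who saw no number reasoned as follows. The forecaster thought that the ring gives up its benzene character in the product, so the step should cost energy. It reasoned that the transition state should therefore lie late, and that the barrier should stand above that of a plain allyl vinyl ether. The forecaster judged the carbon-oxygen bond to be the weaker and more polarizable of the two (a mistake as to strength, since the dienone's new carbon-carbon bond is the weaker), and it expected the departing allyl fragment to be stabilized as it separates. The ether bond should thus stretch before the new carbon-carbon bond closes. The forecaster still pictured a single event, and it expected no intermediate on the way. The acetoxy group was thought to do next to nothing to the barrier.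

Now follow the path itself. Two conventions come first: by bond order is meant the Wiberg bond order in the IAO basis, by charge the IAO charge, and barriers are counted from the minimum at the reactant end of the path; unless something else is named they are given in electronic energy, in the gas phase, at B3LYP-D3(BJ)/def2-SVP.

Keep your eye on the two bonds at the ends of the allyl unit. On the way up, 25% into the stretch of the path in which the bonds change, the electronic energy at B3LYP-D3(BJ)/def2-SVP in the gas phase stands at 26.2 kcal/mol above the minimum at the reactant end of the path; C7-C2 is 2.48 Å long (bond order 0.11), O8-C11 is 1.80 Å long (0.65). How high is the top? The calculation finds a barrier in electronic energy above the minimum at the reactant end of the path at B3LYP-D3(BJ)/def2-SVP in the gas phase that comes to 34.2 kcal/mol, and a single point on the same geometry gives a barrier in electronic energy above the minimum at the reactant end of the path at ωB97M-V/def2-TZVP//B3LYP-D3(BJ)/def2-SVP in the gas phase that comes to 38.4 kcal/mol. For the height, the blind forecast of 32.0 kcal/mol for the barrier in electronic energy above the minimum at the reactant end of the path at B3LYP-D3(BJ)/def2-SVP in the gas phase came out 2.2 kcal/mol too low.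

Where on the path does that top stand? The transition state comes at 53% of the stretch of the path in which the bonds change. On its position, the blind forecast that the transition state would be late does not hold: judged by how far the bond changes have come, the transition state is central.

Which of the two bonds is the further along there? O8-C11 is further along than C7-C2 at the transition state. As to the sequence, the blind forecast that O8-C11 would change before C7-C2 along the path holds: along the path C7-C2 lags behind O8-C11.

Go on to the product end and look at the same two distances again. There, 100% into the stretch of the path in which the bonds change, the electronic energy at B3LYP-D3(BJ)/def2-SVP in the gas phase stands at 19.1 kcal/mol above the minimum at the reactant end of the path; C7-C2 is 1.63 Å long (bond order 0.87), O8-C11 is 2.55 Å long (0.03). The blind forecast that the path would run in one stage holds: the path runs in one stage.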